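`C[O:6][C@H:1]1N[CH2:5][C@:2]1(C)O`

The ring of atoms in which the bonds change holds four atoms at the saddle point, C1, C5, C2 and O6, in the step `C[O:6][C@H:1]1N[CH2:5][C@:2]1(C)O>>C[O:6][C@@:2](C)(O)[C@H:1]1N[CH2:5]1`. This step is classed by the bonds that change in it: a carbon-carbon bond forms, a carbon-oxygen bond forms, a carbon-carbon bond breaks and a carbon-oxygen bond breaks; the other members are steps that start from one molecule, taken from two public data sets and computed anew, that share this pattern. For the class it counts which bonds change and which of them share an atom, nothing else in the molecule; no member has more than 10 non-hydrogen atoms. The reactant is an azetidine, a four-membered ring of C1, the nitrogen, C5 and C2, with one hydrogen on the nitrogen. C1 stands between the nitrogen and C2, and it bears one hydrogen and a methoxy group, whose oxygen is O6. C2 carries no hydrogen: besides its ring bonds to C1 and C5, it bears a methyl group and a hydroxyl group. C5 is a methylene carbon between C2 and the nitrogen. In the step, C2-C5 breaks and the azetidine ring opens at that bond. C1-O6 breaks as well, and the methoxy group leaves C1. C1-C5 forms and closes a three-membered ring with the nitrogen. C2-O6 forms and places the methoxy group on C2. The product is the aziridine of that new ring; C2, now outside it on C1, bears the methoxy, methyl and hydroxyl groups. In this class one molecule passes through the saddle point; its barriers here are measured from the minimum at the reactant end of the path, at B3LYP-D3(BJ)/def2-SVP, gas phase, on that level's own geometries and harmonic frequencies. No vibration is ever at rest; what all of them keep at absolute zero is the zero-point energy, and its change enters the barrier. For this step the calculation gives 83.8 kcal/mol in electronic energy and 79.4 kcal/mol with zero-point energy: its correction is -4.4 kcal/mol. The class is counted over 92 steps: their median correction is -4.3 kcal/mol, and four in five of them fall between -5.2 kcal/mol and -3.1 kcal/mol; the step told here lies inside that range. A margin of 1.2 kcal/mol around the electronic barrier less 4.3 kcal/mol took in at least four in five of these steps: keep it for a further step. The rule's answer for this step is 79.5 kcal/mol, the calculated barrier 79.4 kcal/mol; they part by 0.1 kcal/mol: inside the margin.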